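Which bonds are made and lost when these two molecules react, and what sits at the atoms involved?

Start from the groups on and beside the labelled atoms in the reaction as drawn: `CS(=O)(=O)[C:6]([CH:2]=[CH2:1])=[CH2:5].O=C1OC(=O)[CH:3]=[CH:8]1>>CS(=O)(=O)[C:6]1=[CH:2][CH2:1][C@@H:8]2C(=O)OC(=O)[C@@H:3]2[CH2:5]1`.

As drawn, from left to right, this step is a Diels-Alder reaction.

The molecule on the left, the diene `[CH2:1]=[CH:2][C:6](=[CH2:5])S(C)(=O)=O`, is an open chain of four carbons in the sequence C1, C2, C6, C5. Its bonds C1-C2 and C6-C5 are drawn double, and the bond C2-C6 between them is drawn single. C6 carries a methylsulfonyl group, attached through sulfur, while C2 carries one hydrogen. C1 and C5 are methylene ends.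

Its partner, `O=C1[CH:8]=[CH:3]C(=O)O1`, is a five-membered cyclic anhydride. The ring holds one oxygen, two carbonyl carbons, and C3 and C8, which are joined by a double bond. C3 and C8 each carry one hydrogen and each are bonded to one carbonyl carbon.

On the right stands a single molecule, `CS(=O)(=O)[C:6]1=[CH:2][CH2:1][C@@H:8]2C(=O)OC(=O)[C@@H:3]2[CH2:5]1`, with two fused rings: a six-membered carbon ring and the five-membered anhydride ring, which share C8-C3.

Two bonds form, C1-C8 and C5-C3, and each joins a methylene end of the diene to a ring carbon of the anhydride. No bond breaks outright. C1-C2, C6-C5 and C8-C3 each drop to a single bond, and C2-C6 rises to a double bond. The methylsulfonyl group on C6 now sits on a ring carbon of that double bond. C8 and C3 are drawn as stereocentres in the product.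

Reaction energies are differences between the separate, relaxed molecules of the two sides; one set of geometries, optimised at B3LYP-D3(BJ)/def2-SVP, serves both levels; the comparison is of electronic energies in the gas phase.

From M06-2X/def2-TZVP to ωB97M-V/def2-TZVP this step's reaction energy goes from -48.8 kcal/mol to -51.6 kcal/mol: the reaction energy shifts by -2.8 kcal/mol.

For this class (4,069 counted steps), the shift has its median at -2.7 kcal/mol; -4.1 kcal/mol to -1.8 kcal/mol holds eight of ten; this step is among those counted and lies inside that span.

For a further step of this class, its reaction energy at M06-2X/def2-TZVP less 2.7 kcal/mol stands for the one at ωB97M-V/def2-TZVP; the margin is 1.4 kcal/mol, as far as that span reaches from the median; the margin tells how well the one level can stand in for the other in this class, not how accurate either is.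

For this step the rule yields -48.8 kcal/mol less 2.7 kcal/mol, that is -51.5 kcal/mol; the value computed at ωB97M-V/def2-TZVP is -51.6 kcal/mol, 0.1 kcal/mol away, inside the margin.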